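The question: for the step `C(C[NH2+:1][C@@]([O-:2])([C@]1(O)C=C[C@@H](OCc2ccc(cc2)F)[C@H](O)C1)OC)C.c1cc[nH:5][c:6](=[O:8])c1>>[OH:2][C@]([C@@]1(C=C[C@@H](OCc2ccc(cc2)F)[C@@H](C1)O)O)(OC)[NH:1]CCC.[OH:8][c:6]1[n:5]cccc1`, how high is the barrier and how long are N1-H1 and H1-O8 in the transition structure?

The forecaster thought that a charge-separated adduct would be very high in energy in the gas phase, with nothing to screen its neighbouring positive and negative centres. As drawn, the substrate carries a positive charge on N1 and a negative charge on O2, and both atoms are bonded to the carbon that also bears the methoxy group. The pyridone bears H5 on N5 and O8 on C6. Between the two sides, O2-H5 and H1-O8 form, while N1-H1 and N5-H5 break. The step is a proton relay via 2-pyridone that turns a zwitterionic tetrahedral adduct into the neutral form.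

The forecaster reasoned that removing the charge separation should release a great deal of energy. It expected only a small tautomerisation cost for the pyridone. The step should therefore be strongly downhill, with an early transition state. The forecaster judged O2 to be by far the strongest base present. It reasoned that H5 should run ahead and leave the ring with pyridonate character. That character should make O8 more basic and let it pull H1 from N1. The motion of H1 should then define the saddle point. The forecaster reasoned that H1 should be only moderately advanced there, since N1 should be a fairly good acid and O8 a good base. It expected a stretched N1-H1 bond and a longer H1-O8 contact. Zero-point loss in the transferring modes should lower the electronic barrier further. The free-energy correction for so tight a cyclic arrangement should be small.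

Now the calculation. Both geometries and energies were computed with OrbMol v2, which is a neural network potential. Gas-phase free energy (1 atm, 298 K, Grimme's treatment of low modes) is meant, measured from the minimum at the start of the path; at the reactant end the molecules lie together as one complex. GFN2-xTB gave the Wiberg bond orders.

This step has a barrier of 2.3 kcal/mol. The blind forecast of 2.5 kcal/mol for the barrier ended up 0.2 kcal/mol too high. The balance of the step is a -0.2 kcal/mol reaction energy between the path's two minima, with the products still together as one complex. At this level, and between these minima, the step is less downhill than the forecaster expected. The start is one located arrangement of the partners, in one conformer, which need not be the lowest.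

Next come the geometries. On the reactant side, the two bonds that break show an N1-H1 separation of 1.04 Å at the path's reactant end and N5-H5 measuring 1.05 Å at the reactant end of the path. On the product side, the two bonds that form show an O2-H5 distance of 1.00 Å at the end of the path and H1-O8 measuring 1.01 Å at the end of the path.

For H5, the transition state has O2-H5 at 1.14 Å in the transition structure and N5-H5 measuring 1.37 Å in the transition state. These two bonds carry an O2-H5 bond order of 0.52 and an N5-H5 bond order of 0.34. On the pyridone, the calculation finds an O8-C6 bond order of 1.37.

For H1, the optimised saddle point shows an N1-H1 bond order of 0.67 and N1-H1 measuring 1.12 Å in the transition state. The forecast of 1.18 Å for N1-H1 was 0.06 Å too long. The other bond to H1 shows an H1-O8 bond order of 0.21 and H1-O8 measuring 1.46 Å in the transition structure. The forecast of 1.38 Å for H1-O8 lay 0.08 Å too short. The potential was fitted to ωB97M-V in def2-TZVPD. The energy of the saddle point was lowered by three tenths of a kcal/mol, to match DFT on similar steps. The drawing leaves out a hydrogen bond from a hydroxyl hydrogen of the substrate to O2, present at all three points.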